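Which bonds have to be made and broken in `C=CC[N+:7](=[CH2:1])[O-:4].CS[C:9]#[C:2]C>>C=CC[N:7]1[CH2:1][C:2](C)=[C:9](SC)[O:4]1`? As drawn, from left to right, this step is a 1,3-dipolar cycloaddition of a nitrone to an alkyne. Two bonds form: C1-C2 and O4-C9. No bond breaks outright. C1-N7 drops to a single bond, and C2-C9 goes from the triple bond of the alkyne to a double bond. N7-O4 is drawn as a single bond on both sides of the arrow.

Now the two partners. In the nitrone `C=CC[N+:7](=[CH2:1])[O-:4]`, the nitrogen N7 carries a formal plus charge and has three neighbours: the methylene carbon C1, joined by a double bond; the oxygen O4, which carries a formal minus charge; and an allyl group. The carbon-carbon double bond at the far end of that allyl group is drawn the same on both sides. In the alkyne `C[C:2]#[C:9]SC`, C9 carries a methylthio group and C2 a methyl group. The two alkyne carbons are therefore different, and the reaction as drawn pairs them one way: the methylene carbon C1 joins the methyl-bearing carbon C2, and the oxygen O4 joins the sulfur-bearing carbon C9. At the saddle point, the reacting atoms C1, N7, O4, C9 and C2 form a ring of five atoms.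

New in the product is a ring of five atoms closed through N7, C1, C2, C9 and O4, with a double bond between C2 and C9 and no formal charges. C9 now bears both the ring oxygen and the methylthio group.

Counted from the separated molecules: electronic energies, gas phase, geometries from B3LYP-D3(BJ)/def2-SVP throughout. From B3LYP-D3(BJ)/def2-SVP to ωB97M-V/def2-TZVP this step's barrier goes from 7.5 kcal/mol to 13.7 kcal/mol: by +6.2 kcal/mol. In its class, 194 steps computed alike, the same change comes to +4.8 kcal/mol in the median and to between +3.5 kcal/mol and +5.6 kcal/mol in eight of ten: this step lies over the upper end of that span. A next step of this class computed alike: its barrier at B3LYP-D3(BJ)/def2-SVP plus the class's median, give or take 1.3 kcal/mol, is what to expect at ωB97M-V/def2-TZVP: it held in eight of ten or more of these steps. For this step the sum did not come within the allowance: 12.3 kcal/mol, 1.4 kcal/mol from its barrier at ωB97M-V/def2-TZVP.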